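The question is how high the barrier of this step stands, how long the two forming bonds are at the transition state, and where on the path that transition state lies: `Clc1ccc([N:3]=[N+:6]=[N-:4])cc1.C[C:2](C)=[CH:7][N+](=O)[O-]>>C[C:2]1(C)[N:3](c2ccc(Cl)cc2)[N:6]=[N:4][C@H:7]1[N+](=O)[O-]`.

The forecaster could see the two structures, the bonds that change, the level and the medium, but it could see no number of the calculation. As drawn, from left to right, this step is a 1,3-dipolar cycloaddition of an azide to an alkene. Partner A is `[N-:4]=[N+:6]=[N:3]c1ccc(Cl)cc1`, which bears N3, N4 and N6, and partner B is `C[C:2](C)=[CH:7][N+](=O)[O-]`, which bears C2 and C7. In partner A the chain N3, N6, N4 is attached to a chlorophenyl ring through N3, and N4 stands at the free end of the chain. In partner B, C2 carries two methyl groups, and C7 carries the nitro group and one hydrogen. The bonds N3-C2 and N4-C7 form in this step. The product is drawn with a five-membered ring.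

The forecaster reasoned that the nitro group would make the alkene strongly electron-poor, so that the filled orbital of the azide and the empty orbital of the alkene would be the pair that matters. It expected the empty orbital to be concentrated on C2. It expected the filled orbital of the azide to have its larger lobe on N3. The forecaster concluded that N3-C2 should run ahead of N4-C7 at the transition state. The forecaster expected the chlorine to lessen the donor ability of the azide and to raise the barrier. It also expected the two methyl groups on C2 to cost energy and to stretch N3-C2 somewhat. The forecaster judged that these two effects should set the barrier above the complex of the two partners. It guessed a definite length for each forming bond, with N4-C7 the longer of the two. It expected a transition state neither early nor late but central.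

Now the calculation, beginning with the geometry of the saddle point. The optimised structure has N3-C2 measuring 2.11 Å at the transition state. The forecast of 2.15 Å for N3-C2 came out 0.04 Å too long, which counts as a hit. That saddle point also has N4-C7 measuring 2.11 Å. The forecast of 2.40 Å for N4-C7 came out 0.29 Å too long. The ring at the product end of the path has N3-C2 measuring 1.49 Å at the product end of the path and N4-C7 measuring 1.46 Å.

How far have the bonds come at the saddle point? By bond order is meant the Wiberg bond order in the IAO basis, by charge the IAO charge, at B3LYP-D3(BJ)/def2-SVP. The two forming bonds carry a bond order of 0.34 for N3-C2 at the transition state and a bond order of 0.37 for N4-C7. Inside the partners the same point has a bond order of 1.40 for C2-C7 and a bond order of 2.12 for N4-N6. Measured over the whole path, N3-C2 has made 37% of its change in bond order, and N4-C7 has made 36% of its change in bond order. The two forming bonds have made 37% of their change in bond order on average. The blind forecast that the transition state would be central does not hold: the transition state is early. Along the path the bonds change in one stage, and along the path N3-C2 and N4-C7 change together.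

Next come the frontier orbitals of the two partners. The gap from the HOMO of partner B to the LUMO of partner A at B3LYP-D3(BJ)/def2-SVP, 6.4 eV, is larger than the gap from the HOMO of partner A to the LUMO of partner B at B3LYP-D3(BJ)/def2-SVP, 4.1 eV.

The energies remain. For these, the setting, unless another is named: electronic energy, PBE0-D3(BJ)/def2-TZVP//B3LYP-D3(BJ)/def2-SVP, the gas phase, with a barrier measured from the complex of the two partners. The first figure for the climb is a 21.9 kcal/mol barrier at B3LYP-D3(BJ)/def2-SVP in the gas phase, in electronic energy, above the complex of the two partners. The energy of the saddle point comes apart into distortion and interaction. The 23.4 kcal/mol of electronic energy to distort partner A, the 12.2 kcal/mol of electronic energy to distort partner B and the electronic interaction energy of -22.3 kcal/mol between them add up to the barrier of 13.3 kcal/mol in electronic energy above the separated molecules at B3LYP-D3(BJ)/def2-SVP in the gas phase. The depth of the complex is no sharp number here: in a double-zeta basis close partners borrow each other's basis functions, and that lowers both the complex and the transition state by a few kcal/mol against the separated molecules. The medium is the next question. At B3LYP-D3(BJ)/def2-SVP, in electronic energy, a conductor-like polarizable continuum model of acetonitrile in place of the gas phase raises the barrier, counted from the separated molecules, by 1.8 kcal/mol. With a second continuum model, at B3LYP-D3(BJ)/def2-SVP, in electronic energy, the SMD (solvation model based on density) continuum model of acetonitrile in place of the gas phase moves the barrier, counted from the separated molecules, by 0.9 kcal/mol: the two values count as about the same. The whole step comes to a -18.2 kcal/mol reaction energy at PBE0-D3(BJ)/def2-TZVP//B3LYP-D3(BJ)/def2-SVP in the gas phase, in electronic energy, between the minima at the two ends of the path.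

Last comes the barrier asked for in the question, with the calculation arriving at a 22.9 kcal/mol barrier at PBE0-D3(BJ)/def2-TZVP//B3LYP-D3(BJ)/def2-SVP in the gas phase, in electronic energy, above the complex of the two partners. The blind forecast of 18.0 kcal/mol for the barrier in electronic energy above the complex of the two partners at PBE0-D3(BJ)/def2-TZVP//B3LYP-D3(BJ)/def2-SVP in the gas phase came out 4.9 kcal/mol too low.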